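On both sides of this step the fused oxadiazole oxide ring, the benzyl ether that carries it and the methanesulfonyl group on the second nitrogen of the chelate stay as drawn. The partners are an aromatic aldehyde and a ruthenium hydride complex: `[O-][n+]1onc2ccc(COc3ccccc3[CH:4]=[O:6])cc21.[RuH:5]<-1<-2<-3<-4<-56(<-[cH]7[cH]1[cH]5[cH]4[cH]2[cH]73)<-[NH2:1]CC[N]6S(C)(=O)=O>>[O-][n+]1onc2ccc(COc3ccccc3[CH2:4][OH:6])cc21.[Ru:5]<-1<-2<-3<-4<-56(<-[cH]7[cH]1[cH]5[cH]4[cH]2[cH]73)[NH:1]CC[N]6S(=O)(=O)C`. What happens here is the reduction of a carbonyl group by a ruthenium hydride and the amine bound beside it. The aldehyde carbon C4 bears one aryl ring, with the ether oxygen ortho to it, while H5 sits on Ru5 and H1 on N1. By the drawing, C4-H5 and O6-H1 form, and Ru5-H5 and N1-H1 break. A neural network potential named OrbMol v2 produced energies and geometries. The ligands of Ru5 at the start include benzene and a mesylated ethylenediamine. The two molecules make up a single complex at the start and at the end. The aromatic ring on C4 points away from the ring ligand of Ru5, and the opposite arrangement was not computed.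

The forecaster was given the drawing, the kind of step, the method and a note on the starting form, and no number. The forecaster reasoned that H5 would pass from Ru5 to the electrophilic carbon C4 while the acidic H1 on N1 moved to O6, in one concerted step through a cyclic array of atoms. It judged the aldehyde a good acceptor, with a single substituent on its carbon, and reasoned that the remote electron-poor fused ring could offset little of what the ortho ether donates into the carbonyl. It expected the sulfonyl group to weaken hydride donation a little by drawing electrons from the metal, yet also to stabilise the amido product and make H1 more acidic. It reasoned that the aromatic ring on C4, lacking any attractive contact with the benzene ligand, gave a barrier somewhat above that of the better-oriented approach, though still low from a hydrogen-bonded complex. It expected a fairly early, asynchronous saddle point, with hydride transfer only partly advanced and the proton lagging. It judged the step mildly downhill, reasoning that the new carbon-hydrogen and oxygen-hydrogen bonds outweighed the lost carbonyl pi bond and metal hydride, with help from nitrogen donation to the metal and a hydrogen bond kept in the product complex.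

How far has H5 travelled? At the saddle point C4-H5 measures 1.22 Å; the guess of 1.58 Å for C4-H5 in the transition structure turned out 0.36 Å too long. Ru5-H5 comes to 1.90 Å at the saddle; the guess of 1.73 Å for Ru5-H5 in the transition structure proved 0.17 Å too short. And where does H1 stand? At the transition state O6-H1 measures 1.32 Å; N1-H1 stands at 1.18 Å at the saddle. The heavy atoms around the two hydrogens complete the picture: Ru5-N1 is 2.09 Å at the saddle point, and O6-C4 is 1.32 Å in the transition state. Each hydrogen travels between two partners, and two angles give the line of that travel. At the saddle point the angle Ru5-H5-C4 comes to 141°, and the angle N1-H1-O6 measures 165° in the transition structure. The hydride still bridges metal and carbon at the transition state, nearer to carbon, while the proton is on the move. Bond lengths at the start and the end are left out, as too few were checked. The path runs through to the alcohol, and it is less sure that no ion pair, with the hydride alone moved, lies on the way behind a saddle point of its own.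

What does the step cost? OrbMol v2 imitates ωB97M-V/def2-TZVPD; a small network trained at that level on similar steps corrected the electronic energies. Zero-point energy is not part of the electronic energies, while a hydrogen moves in this step. Gas-phase electronic energy is meant, measured from the starting form. The passage to the alcohol complex runs over a barrier that comes to 17.3 kcal/mol. The barrier is counted from a single arrangement and conformer of the partners, and a lower one is not ruled out. The guess for the barrier, 8.0 kcal/mol, proved 9.3 kcal/mol too low. Does the step run downhill, as the forecaster reasoned? The step ends 1.9 kcal/mol above its start, which leaves 15.4 kcal/mol for the reverse step. The guess for the end minus the start, -5.0 kcal/mol, came out 6.9 kcal/mol too low. Only this one step of the cycle was calculated.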